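`C/[N+:8]([CH2-:5])=[CH:6]/[C:9](C)=[O:10].CO[C:1]#[CH:4]>>CO[C:1]1=[CH:4][C@H:6]([C:9](C)=[O:10])[N:8](C)[CH2:5]1`

`C/[N+:8]([CH2-:5])=[CH:6]/[C:9](C)=O.COB(OC)[C:1]#[CH:4]>>COB(OC)[C:1]1=[CH:4][C@@H:6]([C:9](C)=O)[N:8](C)[CH2:5]1`

The pair shown is made of two reactions of a single class: from left to right as drawn, a 1,3-dipolar cycloaddition of an azomethine ylide to an alkyne each time.

Both the methoxy member and the dimethoxyboryl member have one and the same azomethine ylide on the left-hand side: a chain C5-N8-C6 with a formal negative charge on the methylene end C5, a formal positive charge on N8, which also bears a methyl group, and an acetyl group on C6, attached through its carbonyl carbon C9. The second molecule on the left-hand side is in each case a terminal alkyne, with C1 and C4 joined by a triple bond and a hydrogen on C4. The right-hand side of each reaction is one neutral molecule with a five-membered ring that holds one nitrogen. Two bonds are new in it, C6-C4 and C5-C1, and no link between two atoms is gone. C4-C1, a triple bond on the left, is a double bond on the right; the double bond at N8 is a single bond there, and the formal charges on C5 and N8 are gone. The one group that differs sits on C1: a methoxy group, bound through oxygen, in the methoxy member, and a dimethoxyboryl group, bound through boron, in the dimethoxyboryl member. On the left-hand side it stands on an alkyne carbon, on the right-hand side on a ring carbon, and on both sides that carbon is an atom whose bonds change.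

Both reaction energies are defined alike: the difference between the separate, relaxed molecules of the two sides, with the left-hand side subtracted; only the medium changes; the reaction energies stay electronic and at B3LYP-D3(BJ)/def2-SVP; reactants and products keep their gas-phase structures, and the solvent model is applied to these in a single-point calculation; reaction energies are ranked with their signs, the more negative being the lower, and not ranked at 1.0 kcal/mol or less apart.

The reaction energies in the gas phase are -78.8 kcal/mol (the methoxy member) and -63.4 kcal/mol (the dimethoxyboryl member); the methoxy member's reaction energy is the lower of the two, by 15.4 kcal/mol.

The methoxy member has a reaction energy of -72.8 kcal/mol in a conductor-like polarizable continuum model of acetonitrile, the dimethoxyboryl member one of -57.3 kcal/mol; the methoxy member's reaction energy is the lower of the two, by 15.5 kcal/mol.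

The difference, the dimethoxyboryl member's reaction energy less the methoxy member's, is itself a reaction energy: that of a formal exchange, the dimethoxyboryl member's reaction run forwards and the methoxy member's run backwards.

Putting the conductor-like model of acetonitrile in place of the gas phase shifts the methoxy member's reaction energy by +6.0 kcal/mol and the dimethoxyboryl member's by +6.1 kcal/mol; the difference between the two changes by 0.1 kcal/mol, from +15.4 kcal/mol to +15.5 kcal/mol.

The count for this class covers 545 pairs built from 374 reactions: this change of medium shifts a reaction energy by 4.2 kcal/mol and the difference within a pair by 0.8 kcal/mol, median sizes; in eight pairs out of ten the difference changes by at most 1.5 kcal/mol; ranking is possible in the gas phase for 468 pairs: in the conductor-like model of acetonitrile the ranking comes out the same in 444, opposite in none, too close to call in 24; this pair was itself counted.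

For one more pair from the class, the difference in the conductor-like model of acetonitrile can be put equal to the one in the gas phase, a rule that is off by 1.5 kcal/mol or less eight times out of ten; of the 468 ranked pairs the ranking survives in 444; single reaction energies are shifted at least twice as much, 4.2 kcal/mol against 0.8 kcal/mol in the median; the 1.5 kcal/mol reflects how the differences scatter, not how accurate the continuum model is.

Carried over unchanged, this pair's difference would be off by 0.1 kcal/mol, within the 1.5 kcal/mol allowed; the ranking is the same both times: the methoxy member lies lower in the gas phase and in the conductor-like model of acetonitrile.

How often such an estimate holds was counted on some computed cases of the class; for further cases it may hold less often.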